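Across this step the five-membered ring with its sulfur and two nitrogens stays whole, along with the methyl on its quaternary carbon, the acetamide on its other carbon and the acetyl on its ring nitrogen. The phosphine stays on the metal, and the boron keeps its five-membered ring with two oxygens.

Here is the copper boryl alkene complex going to the alkyl copper product: `[Cu:1]<-1(<-[CH2:5]=[CH:3]1C[C@@]1(C)SC(NC(=O)C)=NN1C(C)=O)(<-[P:4](C(C)(C)C)(C(C)(C)C)C)[B:2]1OCCO1>>[Cu:1](<-[P:4](C)(C(C)(C)C)C(C)(C)C)[C@@H:3](C[C@@]1(C)SC(=NN1C(=O)C)NC(C)=O)[CH2:5][B:2]1OCCO1`. Arrows in the drawing mark atoms through which ligands lend electrons to the metal, and neighbouring carbons with arrows are held side-on as one unit. The drawing shows an insertion of an alkene into a copper-boron bond that leaves copper on the inner carbon. The alkene is the allyl arm on the quaternary ring carbon, with C3 as its inner carbon and C5 as its terminal methylene. The methylene on C3 leads to the ring and takes no part in the drawn change. In the starting complex Cu1 carries di-tert-butylmethylphosphine and a boryl group. As drawn, C5-B2 forms while Cu1-B2 and Cu1-C5 break. In the product Cu1 sits on C3 and the boryl group sits on C5. The drawing fixed the direction of addition, the calculation did not find it, and the direction with Cu1 on C5 is not part of this account. No other reactive group of the molecule was examined. The complex was computed as a singlet throughout.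

Energies and structures stem from the neural network potential OrbMol v2; OrbMol v2 approximates ωB97M-V/def2-TZVPD, and a small network trained at this level on similar steps corrected energies and geometries alike. The drawing leaves some things open. Does the boron let go of Cu1 early? Does C5 pull away from the metal on the way up? How far has the alkene opened at the transition state? How near has C5 come to B2 by then? What does the climb cost?

Read the metal first. Cu1-B2 is 2.04 Å at the start and 2.06 Å in the transition structure. Cu1-C5 stands at 1.98 Å at the saddle point, against 2.06 Å at the start and 2.90 Å at the end. Cu1-C3 is 2.11 Å at the start, 2.01 Å at the saddle and 1.96 Å at the end. Cu1-P4 runs from 2.27 Å at the start to 2.19 Å at the saddle and to 2.22 Å at the end. Then read the alkene. C3-C5 moves from 1.38 Å at the start to 1.48 Å in the transition structure and to 1.55 Å at the end. Now the carbon that gains boron. No length is given for C5-B2 at the saddle point, where the method is less sure. C5-B2 is 1.56 Å at the end.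

With the shape in hand, turn to the energies. Barriers are counted from the starting minimum, as gas-phase electronic energy. The step has to pass a 15.3 kcal/mol barrier. A single initial conformer stands behind the barrier. Counted from the start, the final form is 20.0 kcal/mol lower.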